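What sits on the reacting atoms? Read it off the reaction as drawn: `CC(=O)[N-:3]/[N+:1](C)=[N:2]/C.CO[C:8](C)=[CH2:5]>>CO[C@@:8]1(C)[N:3](C(C)=O)[N:1](C)[N:2](C)[CH2:5]1`. As drawn, from left to right, this step is a 1,3-dipolar cycloaddition of an azimine to an alkene.

Take the azimine, `C/[N:2]=[N+:1](\C)[N-:3]C(C)=O`, a chain of three nitrogens: N3, N1 and N2. N1 stands in the middle and bears a methyl group and the formal positive charge. N3, at one end, bears an acetyl group, attached through its carbonyl carbon, and the formal negative charge. N2, at the other end, bears a methyl group and is joined to N1 by a double bond, while the link between N1 and N3 is drawn single.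

Now the alkene, `[CH2:5]=[C:8](C)OC`. Its double bond joins C5 and C8. C5 is a bare methylene end with two hydrogens. C8 carries a methoxy group, attached through oxygen, and a methyl group.

Which atom meets which? The labels tell you. N2, the end with the methyl group, pairs with the methylene end C5. N3, the end with the acetyl group, pairs with C8, the carbon with the methoxy and methyl groups. So N2-C5 forms and N3-C8 forms: two new single bonds. What becomes of the two double bonds? N2-N1 drops to a single bond, and C5-C8 drops to a single bond.

What is new in the product, `CO[C@:8]1(C)[CH2:5][N:2](C)[N:1](C)[N:3]1C(C)=O`? It has a saturated five-membered ring of three adjacent nitrogens and two carbons. The formal charges are gone, and C8 is now a stereocentre.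

Both barriers are electronic energies in the gas phase, counted from the separated molecules, on geometries from B3LYP-D3(BJ)/def2-SVP. +8.5 kcal/mol: by so much this step's barrier moves from B3LYP-D3(BJ)/def2-SVP, 5.9 kcal/mol, to ωB97M-V/def2-TZVP, 14.4 kcal/mol. Over 154 steps of the class, computed alike, that change has a median of +7.6 kcal/mol; its middle eight tenths run from +5.4 kcal/mol to +9.5 kcal/mol: this step lies inside that span. What to allow for on a next step of this class computed alike: 2.2 kcal/mol around the barrier at B3LYP-D3(BJ)/def2-SVP with the class's median added, as in eight of ten or more of these steps. For this step too the sum came within the allowance: 13.5 kcal/mol, 0.9 kcal/mol from its barrier at ωB97M-V/def2-TZVP.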